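Seeing `O=[C:6]1[CH:1]=[CH:5][C@@:4]1(F)C1CC1>>O=[C:6]=[CH:1]/[CH:5]=[C:4](\F)C1CC1`, the forecaster thought of a four-membered ring that should open to a conjugated chain.

The step drawn here, read from left to right, is an electrocyclic ring opening of a cyclobutenone to a vinylketene.

I read the drawing atom by atom. The ring of the reactant has four members. It runs C6, C1, C5, C4 and back to C6. C6 carries the carbonyl oxygen. C4 carries the fluorine and the cyclopropyl group. C1 and C5 share the ring double bond.

Now the right-hand side. The ring is gone. The chain runs from the oxygen through C6, C1 and C5 to C4. C6 sits between the oxygen and C1, with a double bond on each side. That is the ketene. The fluorine and the cyclopropyl group stay on C4. No atom leaves, and the two sides are isomers.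

I write down the changes. C6-C4 breaks. C6-C1 rises to a double bond. C5-C4 rises to a double bond. C1-C5 drops to a single bond. One bond breaks and none forms.

I take the barrier now. The forecaster reasoned that the fluorine on C4 should make the opening harder. It argued that the lone pairs of the fluorine would have to turn into the growing pi system. The forecaster expected the cyclopropyl group to offset part of that cost by stabilising the new double bond at C4. The forecaster concluded that the fluorine should still push the barrier up. It guessed one figure for that barrier.

Next, the breaking bond. The forecaster guessed a length for C6-C4 at the transition state, with the terminal groups already turning.

Then the position of the saddle point. The forecaster argued that the small ring should put the reactant high in energy, and that conjugation should stabilise the product. The forecaster concluded that the transition state should be central.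

Now I open the calculation. The level is ωB97M-V/def2-TZVP//B3LYP-D3(BJ)/def2-SVP in the gas phase and the energies are given in electronic energy, unless something else is named; a barrier is counted from the reactant at its lowest located minimum. I want the saddle point itself. The calculation has it with a single imaginary frequency of 714i cm-1. The path runs in one stage.

How high does it stand? The computed answer is a barrier of 36.2 kcal/mol in electronic energy above the reactant at its lowest located minimum at ωB97M-V/def2-TZVP//B3LYP-D3(BJ)/def2-SVP in the gas phase. The blind forecast of 31.0 kcal/mol for the barrier in electronic energy above the reactant at its lowest located minimum at ωB97M-V/def2-TZVP//B3LYP-D3(BJ)/def2-SVP in the gas phase was 5.2 kcal/mol too low. Past the saddle point, the path ends with a reaction energy of -5.8 kcal/mol in electronic energy between the separate, relaxed molecules of the two sides at ωB97M-V/def2-TZVP//B3LYP-D3(BJ)/def2-SVP in the gas phase.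

I move from energies to the structure. The charges are IAO charges and the bond orders are of Wiberg's kind, in the IAO basis, at B3LYP-D3(BJ)/def2-SVP. I follow the breaking bond along the path, from C6-C4 at 1.58 Å at the reactant end of the path to C6-C4 at 2.11 Å at the transition state. The forecast of 2.10 Å for C6-C4 was 0.01 Å too short, which counts as a hit.

I check the two ends of that bond. For the carbonyl carbon I set 0.36 e on C6 at the reactant end of the path beside 0.38 e on C6 at the transition state. For the carbon with the fluorine I set 0.26 e on C4 at the reactant end of the path beside 0.22 e on C4 at the transition state.

Now all four changing bonds at the saddle point. The optimised structure has C6-C4 with a bond order of 0.39. Around it stand C6-C1 with a bond order of 1.33, C5-C4 with a bond order of 1.29 and C1-C5 with a bond order of 1.43. C6-C4 has made 59% of its change in bond order.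

That leaves the position on the path. The blind forecast that the transition state would be central holds: the saddle point is central.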